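We start at the reactant end of the path, with the two molecules drawn on the board and every drawn bond in its place: `COC(=O)[N:3]=[N+:9]=[N-:2].C/[CH:1]=[CH:8]/C1CCC1>>COC(=O)[N:3]1[N:9]=[N:2][C@@H:1](C)[C@@H:8]1C1CCC1`.

As drawn, from left to right, this step is a 1,3-dipolar cycloaddition of an azide to an alkene.

Let us read the left-hand side slowly. In the azide, N3 carries the methoxycarbonyl group, and the chain runs on from N3 through N9 to N2, with a formal plus charge on N9 and a formal minus charge on N2. In the alkene, C1 bears the methyl group and C8 bears the cyclobutyl group, and the two carbons are joined by the double bond C8-C1.

Now the right-hand side. The product holds a five-membered ring. Going round it we meet N3, N9, N2, C1 and C8, and the formal charges are gone. Two bonds form, N3-C8 and N2-C1, and each of them joins one end of the azide chain to one end of the alkene double bond. The carbon with the cyclobutyl group, C8, is now bonded to N3, the nitrogen with the methoxycarbonyl group, while the carbon with the methyl group, C1, is bonded to N2. N3-N9 drops to a single bond, and C8-C1 drops to a single bond. N9, the middle nitrogen, takes on no new partner and remains bonded to N3 and N2. N9-N2 is drawn double on both sides of the arrow.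

We now want numbers along the path, and two conventions come with them. Here the level is B3LYP-D3(BJ)/def2-SVP in the gas phase, energies are told in electronic energy and a barrier is measured from the complex of the two partners, save where something else is named. By bond order is meant the Wiberg bond order in the IAO basis.

N3-C8 and N2-C1 are the two distances to watch. At 1% of the stretch of the path in which the bonds change, the electronic energy at B3LYP-D3(BJ)/def2-SVP in the gas phase is 10.5 kcal/mol above the complex of the two partners, with N3-C8 at 2.53 Å (bond order 0.05), N2-C1 at 2.67 Å (0.05).

Where does the transition state lie? 42% of the stretch of the path in which the bonds change lies before the transition state.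

How high does it stand? The calculation gives a barrier of 17.7 kcal/mol at B3LYP-D3(BJ)/def2-SVP in the gas phase, in electronic energy, above the complex of the two partners. Beside it stands a barrier of 23.0 kcal/mol at ωB97M-V/def2-TZVP//B3LYP-D3(BJ)/def2-SVP in the gas phase, in electronic energy, above the complex of the two partners.

How far have the forming bonds come at that point? At the transition state the two forming bonds stand, on average, at 33% of their change in bond order; under 40% counts as early and over 60% as late, so it is early; the per cent of the stretch measures something else, the place on the way.

Along the path the bonds change in one stage.

We go on along the path and look at N3-C8 and N2-C1 again. At 100% of the stretch of the path in which the bonds change, the electronic energy at B3LYP-D3(BJ)/def2-SVP in the gas phase is 11.6 kcal/mol below the complex of the two partners, with N3-C8 at 1.63 Å (bond order 0.87), N2-C1 at 1.50 Å (0.96). At 100% of that stretch the path is not yet at its end: the energy there lies 14.3 kcal/mol above the minimum at the product end of the path. For the step as drawn, the calculation gives a -25.9 kcal/mol reaction energy at B3LYP-D3(BJ)/def2-SVP in the gas phase, in electronic energy, between the minima at the two ends of the path.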